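`C[C@@H:3](C1OCCO1)[C:9](=O)[CH:1]=[N+:7]=[N-:5]`

What has to change, bond by bond? C3-C1 forms, C3-C9 breaks, C1-N7 breaks, C9-C1 rises to a double bond, and N7-N5 rises to a triple bond. In the reactant `C[C@H:3]([C:9](=O)[CH:1]=[N+:7]=[N-:5])C1OCCO1`, C1 carries the diazo group and C9 is the carbonyl carbon. C3, which bears a methyl group and a five-membered ring with two oxygen atoms, has to leave C9 for C1. The nitrogen atoms N7 and N5 depart as `N#N`, and `C[C@H](C=C=O)C1OCCO1` remains. All of these changes belong to the same step.

A careful reader asks at once where the saddle point of that step was located. It and the minima on both sides were optimised at B3LYP-D3(BJ)/def2-SVP in gas phase, and every other level here is a single point on those geometries. Any barrier for this step is therefore a barrier at some named level. What has to be known is how far the number differs from one level to another. The level is B3LYP-D3(BJ)/def2-SVP in the gas phase and the energies are given in electronic energy, unless something else is named; a barrier is counted from the reactant at its lowest located minimum.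

What does the dispersion term do at the geometry's own level? At B3LYP-D3(BJ)/def2-SVP, in electronic energy, the D3(BJ) dispersion term raises the barrier, counted from the reactant at its lowest located minimum, by 1.3 kcal/mol. The next case to examine has another basis set and carries no dispersion term. Set against B3LYP-D3(BJ)/def2-SVP, B3LYP/6-31G(d)//B3LYP-D3(BJ)/def2-SVP lowers the barrier, counted from the reactant at its lowest located minimum, by 4.3 kcal/mol, both in electronic energy in the gas phase. And what of the level that keeps the dispersion term and changes the basis set? Set against B3LYP-D3(BJ)/def2-SVP, B3LYP-D3(BJ)/def2-TZVP//B3LYP-D3(BJ)/def2-SVP lowers the barrier, counted from the reactant at its lowest located minimum, by 6.4 kcal/mol, both in electronic energy in the gas phase.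

Those are differences, and a sceptic wants the barriers themselves. The geometry's own level is the reference, and there the step has a 43.2 kcal/mol barrier in electronic energy above the reactant at its lowest located minimum at B3LYP-D3(BJ)/def2-SVP in the gas phase. For the same saddle point, the calculation then has a 41.9 kcal/mol barrier in electronic energy above the reactant at its lowest located minimum at B3LYP/def2-SVP//B3LYP-D3(BJ)/def2-SVP in the gas phase. Next comes a 38.9 kcal/mol barrier in electronic energy above the reactant at its lowest located minimum at B3LYP/6-31G(d)//B3LYP-D3(BJ)/def2-SVP in the gas phase. The last of the four is a 36.8 kcal/mol barrier in electronic energy above the reactant at its lowest located minimum at B3LYP-D3(BJ)/def2-TZVP//B3LYP-D3(BJ)/def2-SVP in the gas phase.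

One more thing remains to be asked: how do the two sides of the step stand against each other at these four levels? The geometry's own level gives a reaction energy of -23.1 kcal/mol in electronic energy between the separate, relaxed molecules of the two sides at B3LYP-D3(BJ)/def2-SVP in the gas phase. With the dispersion term left out, the calculation has a reaction energy of -25.8 kcal/mol in electronic energy between the separate, relaxed molecules of the two sides at B3LYP/def2-SVP//B3LYP-D3(BJ)/def2-SVP in the gas phase. Next comes a reaction energy of -26.9 kcal/mol in electronic energy between the separate, relaxed molecules of the two sides at B3LYP/6-31G(d)//B3LYP-D3(BJ)/def2-SVP in the gas phase. The remaining level yields a reaction energy of -28.8 kcal/mol in electronic energy between the separate, relaxed molecules of the two sides at B3LYP-D3(BJ)/def2-TZVP//B3LYP-D3(BJ)/def2-SVP in the gas phase.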